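Four bonds are made or broken in this step, `O=[N+]([O-])c1cccc(-c2cc[c:4](-[c:6]3[n:1][o:8][c:7](=O)[o:5]3)cn2)c1>>O=[C:7]=[O:8].O=[N+]([O-])c1cccc(-c2cc[c:4]([N:1]=[C:6]=[O:5])cn2)c1`: C4-N1 forms, and C4-C6, N1-O8 and C7-O5 break. The step drawn here, read from left to right, is a loss of carbon dioxide from a dioxazolone to an isocyanate (the Lossen type). The starting material carries a five-membered ring with a carbonyl group on it. Its atoms run C6, N1, O8, C7, O5, and C7 bears the carbonyl oxygen. C6 is bonded to C4 of the pyridine ring. C4 moves from C6 to N1, C6-O5 rises to a double bond, and O8-C7 gains double-bond character. C7 leaves with its carbonyl oxygen and O8 as carbon dioxide, while N1, C6 and O5 stay with C4 as the isocyanate.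

I plan reactions, and I want one number for my notebook. How high is the pass at this saddle point? Which kind of energy, which method and which solvent does that height depend on? For a start, barriers are counted from the reactant at its lowest located minimum; unless something else is named they are given in electronic energy, in the gas phase, at ωB97M-V/def2-TZVP//B3LYP-D3(BJ)/def2-SVP. On that basis the step costs a barrier of 44.6 kcal/mol in electronic energy above the reactant at its lowest located minimum at ωB97M-V/def2-TZVP//B3LYP-D3(BJ)/def2-SVP in the gas phase.

Now go through the kinds of energy in turn. With the zero-point term counted, the step shows a barrier of 41.3 kcal/mol in electronic energy with zero-point energy above the reactant at its lowest located minimum at ωB97M-V/def2-TZVP//B3LYP-D3(BJ)/def2-SVP in the gas phase. Enthalpy comes next, with a barrier of 42.1 kcal/mol in enthalpy above the reactant at its lowest located minimum at ωB97M-V/def2-TZVP//B3LYP-D3(BJ)/def2-SVP in the gas phase. The free energy of activation is the free-energy difference between the saddle point and the starting minimum, the quantity that goes into a rate. The plain version comes to a barrier of 40.1 kcal/mol in free energy (harmonic, 1 atm) above the reactant at its lowest located minimum at ωB97M-V/def2-TZVP//B3LYP-D3(BJ)/def2-SVP in the gas phase. Swap the treatment of the soft vibrations and the calculation lands on a barrier of 40.5 kcal/mol in free energy (low modes after Grimme, 1 atm) above the reactant at its lowest located minimum at ωB97M-V/def2-TZVP//B3LYP-D3(BJ)/def2-SVP in the gas phase. The other standard state brings the pair to a barrier of 40.1 kcal/mol in free energy (harmonic, 1 M) above the reactant at its lowest located minimum at ωB97M-V/def2-TZVP//B3LYP-D3(BJ)/def2-SVP in the gas phase and a barrier of 40.5 kcal/mol in free energy (low modes after Grimme, 1 M) above the reactant at its lowest located minimum at ωB97M-V/def2-TZVP//B3LYP-D3(BJ)/def2-SVP in the gas phase.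

Now keep the structures and change the method. Keeping the structures of the saddle point and of the minima on both sides as B3LYP-D3(BJ)/def2-SVP gave them, the barrier in electronic energy above the reactant at its lowest located minimum in the gas phase is 42.0 kcal/mol at B3LYP-D3(BJ)/def2-SVP, 41.4 kcal/mol at B3LYP/6-31G(d), 52.3 kcal/mol at M06-2X/6-31G(d), 49.3 kcal/mol at M06-2X/def2-TZVP and 44.6 kcal/mol at ωB97M-V/def2-TZVP. Line each one up against the level that made the geometries. Set against B3LYP-D3(BJ)/def2-SVP, B3LYP/6-31G(d)//B3LYP-D3(BJ)/def2-SVP moves the barrier, counted from the reactant at its lowest located minimum, by 0.6 kcal/mol, which counts as about the same, both in electronic energy in the gas phase. Next, set against B3LYP-D3(BJ)/def2-SVP, M06-2X/6-31G(d)//B3LYP-D3(BJ)/def2-SVP raises the barrier, counted from the reactant at its lowest located minimum, by 10.3 kcal/mol, both in electronic energy in the gas phase. And set against B3LYP-D3(BJ)/def2-SVP, M06-2X/def2-TZVP//B3LYP-D3(BJ)/def2-SVP raises the barrier, counted from the reactant at its lowest located minimum, by 7.3 kcal/mol, both in electronic energy in the gas phase.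

What does a solvent around the molecule do to the climb? Two solvents, each in two continuum models, remain. Going from the gas phase to a conductor-like polarizable continuum model of acetonitrile at B3LYP-D3(BJ)/def2-SVP, in electronic energy, moves the barrier, counted from the reactant at its lowest located minimum, by 0.1 kcal/mol, which counts as about the same, and going from the gas phase to the SMD (solvation model based on density) continuum model of acetonitrile at B3LYP-D3(BJ)/def2-SVP, in electronic energy, moves the barrier, counted from the reactant at its lowest located minimum, by 0.2 kcal/mol, which counts as about the same. Then the second solvent: going from the gas phase to a conductor-like polarizable continuum model of toluene at B3LYP-D3(BJ)/def2-SVP, in electronic energy, moves the barrier, counted from the reactant at its lowest located minimum, by 0.1 kcal/mol, which counts as about the same, and going from the gas phase to the SMD (solvation model based on density) continuum model of toluene at B3LYP-D3(BJ)/def2-SVP, in electronic energy, moves the barrier, counted from the reactant at its lowest located minimum, by 0.0 kcal/mol, which counts as about the same.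

Where does the step lead? The path closes on a reaction energy of -47.1 kcal/mol in electronic energy between the minima at the two ends of the path at B3LYP-D3(BJ)/def2-SVP in the gas phase. The step ends with a reaction energy of -41.7 kcal/mol in electronic energy between the minima at the two ends of the path at ωB97M-V/def2-TZVP//B3LYP-D3(BJ)/def2-SVP in the gas phase.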